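`CNC[C:6](=O)[O:9][CH3:7]`

C6-H7 has to form, and C7-H7 and C6-O9 have to break, in `CNC[C:6](=O)[O:9][CH3:7]>>CNC[CH:6]=O.[O:9]=[CH2:7]`: what barrier do two kinds of calculation give for this, and what should I allow for on a next step of the same sort?

A class here gathers steps in which the same bonds change; in this step a carbon-hydrogen bond forms, a carbon-hydrogen bond breaks, a carbon-oxygen bond breaks and a carbon-oxygen single bond becomes a double bond; its fellow members are steps that start from one molecule, from two public data sets, recomputed here. For the class it counts which bonds change and which of them share an atom, nothing else in the molecule; no member has more than 9 non-hydrogen atoms.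

Let us begin with what is drawn. The reactant `CNC[C:6](=O)[O:9][CH3:7]` is a methyl ester of a small amino acid. Its carbonyl carbon C6 bears a doubly bonded oxygen, a methylene group and O9. The methylene group leads on to a secondary amine nitrogen, which carries a methyl group of its own. O9 links C6 to C7, the carbon of the methoxy group, and C7 bears three hydrogens, one of which is H7. In this step H7 passes from C7 across to C6, and O9 parts from C6, taking C7 with it. At the saddle point the reacting atoms C6, O9, C7 and H7 form a ring of four atoms. One molecule becomes two. C6 now bears the former H7 where O9 stood, and the aldehyde `CNCC=O` is the result. O9-C7 rises to a double bond in formaldehyde, `[CH2:7]=[O:9]`, where C7 bears the two remaining hydrogens.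

On geometries from B3LYP-D3(BJ)/def2-SVP throughout: electronic energies in the gas phase, with barriers from the minimum at the reactant end of the path.

From M06-2X/def2-TZVP to ωB97M-V/def2-TZVP this step's barrier goes from 82.5 kcal/mol to 80.6 kcal/mol: by -1.9 kcal/mol. Eight of ten of the 64 steps of its class computed alike show a move between -2.9 kcal/mol and -1.5 kcal/mol, with a median of -2.3 kcal/mol: this step lies inside that span. The barrier at ωB97M-V/def2-TZVP of a next step computed alike is estimated by its barrier at M06-2X/def2-TZVP with the class's median added, give or take 0.8 kcal/mol: the sum lay that near in eight of ten or more of the steps counted. With nothing added this step's barriers at M06-2X/def2-TZVP and at ωB97M-V/def2-TZVP lie 1.9 kcal/mol apart; adding the median gives 80.2 kcal/mol and leaves 0.4 kcal/mol: within the allowance. This step is itself among the 64 steps counted.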